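A: Look at the reactant, `C[C:8](=[CH:1]/O)/[C:6](O)=[CH:3]\N`. Four carbons in a row do the work: C1, C8, C6, C3. C1 bears a hydroxyl group and a hydrogen, C3 an amino group and a hydrogen. C8 carries the methyl group and C6 a second hydroxyl group.

B: And the two inner carbons are joined to each other, with a double bond on either side as drawn?

A: Yes. C1-C3 forms, so a ring of four atoms closes. C8-C1 drops to a single bond, and C6-C3 drops to a single bond. C6-C8 rises to a double bond.

B: Where is the fork, if the bonds are the same?

A: The two channels do make and break the same bonds, and the drawings do not tell whether their products differ. Channel 2 gives `C[C:8]1=[C:6](O)[C@H:3](N)[C@H:1]1O`, with both new stereocentres specified. Channel 1 gives `C[C:8]1=[C:6](O)[CH:3](N)[CH:1]1O`, the same ring with the configuration at C1 and C3 left open. The reaction gives both enantiomers, and the hand drawn cannot explain any gap between the two channels' numbers.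

B: What would one make of that from the drawings alone?

A: The forecaster reasoned that both end groups point inward in the reactant. It reasoned that a thermal closure should turn the two ends in the same sense, but mistakenly took this to place the hydroxyl and amino groups on one side of the ring, when it places them on opposite sides. The forecaster assumed that channel 1 stands for this allowed closure. It thought that channel 2 would be the product with the groups on opposite sides, which by the same mistake it took to need the ends to turn in opposite senses, when turning in the same sense gives that product. The forecaster expected that channel 1 would have the lower barrier, and that the margin would be wide.

B: Before energies, the saddle points. How do the two compare in geometry?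

A: A word on terms: by bond order is meant the Wiberg bond order in the IAO basis, at B3LYP-D3(BJ)/def2-SVP on the data set's geometries. In both saddle points the reacting atoms form a ring of four, and the two channels are about the same in the C1-C3 distance and the share of its change in bond order that C1-C3 has made, all at the transition state.

B: And the position of each?

A: The calculation gives that the transition state is central in both channels.

B: Then the energies. Under which convention?

A: Here what follows is electronic energy at B3LYP-D3/TZVP in the gas phase wherever nothing else is named, with each barrier counted from the reactant as the data set optimised it on its own. The energies are the RGD1 data set's own, at B3LYP-D3/TZVP; the set assigned each saddle point to its reaction with a trained classifier and reports no path followed from any of them at a DFT level; bond orders and charges are ours, at B3LYP-D3(BJ)/def2-SVP on the data set's geometries.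

B: Do the two products differ in energy?

A: The calculation gives that the reaction energy in electronic energy at B3LYP-D3/TZVP in the gas phase (between the molecules of the two sides, each as the data set optimised it on its own) on channel 1, 7.0 kcal/mol, and that on channel 2, 7.0 kcal/mol, are about the same.

B: Now the barriers. Which channel comes out on which side?

A: On the ranking: the blind forecast that channel 1 would have the lower barrier does not hold: the barrier in electronic energy at B3LYP-D3/TZVP in the gas phase (above the reactant as the data set optimised it on its own) on channel 2, 50.2 kcal/mol, is lower than that on channel 1, 52.6 kcal/mol.

B: How wide is the gap?

A: The calculation gives that the barrier in electronic energy at B3LYP-D3/TZVP in the gas phase (above the reactant as the data set optimised it on its own) of channel 2 lies 2.4 kcal/mol below that of channel 1. On the size of the gap: the blind forecast of 12.0 kcal/mol for the gap by which channel 1 would lie below the other, both barriers taken in electronic energy at B3LYP-D3/TZVP in the gas phase (above the reactant as the data set optimised it on its own), came out 14.4 kcal/mol too large.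

B: And the verdict between the two?

A: By these barriers, channel 2 lies below channel 1, of the channels that the data set holds from this reactant, but that ranks two computed saddle points and does not show a choice between products.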